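On seeing `C/[N:4]=[CH:5]\[C:7](N)=[C:3](C)C` beside `C[N:4]1[CH:5]=[C:7](N)[C:3]1(C)C`, the forecaster thought of a ring closure in which a conjugated chain folds back on itself. The chain runs from N4 through C5 and C7 to C3. As drawn, C3-N4 forms, and the product holds a ring of four atoms. No bond breaks. C7-C3 drops to a single bond, C7-C5 rises to a double bond, and C5-N4 drops to a single bond.

The forecaster reasoned that closing a small ring from an open conjugated chain should be costly. It reasoned that conjugation would be given up before any energy of the new bond comes back. The forecaster expected the amino group on C7 to push electron density toward C3, and it thought that this should ease the closure somewhat. The two methyl groups on C3 were expected to help and to hinder in roughly equal measure. From all this a high barrier was expected. The forecaster assumed that the closure would cost energy overall, and it inferred that the transition state should therefore lie late. The ring was expected to be largely assembled there. The distance between the two ends of the chain was expected to be still longer than that of a normal single bond.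

What has to be known before any of this can be weighed? To begin with, the geometry of the saddle point. The reacting atoms form a ring of four atoms there, and the optimised structure has a single imaginary frequency of 515i cm-1. How close have the two ends of the chain come? The saddle point shows C3-N4 at 2.19 Å at the transition state, to be set beside C3-N4 at 1.52 Å at the product end of the path. On this distance, the blind forecast of 2.05 Å for C3-N4 at the transition state was 0.14 Å too short, which counts as a hit.

A distance alone does not say how much of a bond is there. For that a measure of bonding is needed: the charges are IAO charges and the bond orders are of Wiberg's kind, in the IAO basis, at B3LYP-D3(BJ)/def2-SVP. The calculation finds C3-N4 with a bond order of 0.52 at the transition state. What of the three bonds of the chain? They appear as C7-C3 with a bond order of 1.19, C7-C5 with a bond order of 1.52 and C5-N4 with a bond order of 1.32. As for the course of these changes, along the path the bonds change in one stage.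

Does charge move between the two ends as they meet? The carbon end carries a charge of -0.04 e on C3 at the reactant end of the path and a charge of 0.06 e on C3 at the transition state. The nitrogen end carries a charge of -0.26 e on N4 at the reactant end of the path and a charge of -0.29 e on N4 at the transition state.

Where on the way from chain to ring does the saddle point stand? In terms of the new bond, C3-N4 has covered 53% of the way to its product bond order. The blind forecast that the transition state would be late does not hold: this is a central transition state.

Only now does the question of height come up, and it needs a convention: what follows is electronic energy at ωB97M-V/def2-TZVP on geometries from B3LYP-D3(BJ)/def2-SVP in the gas phase wherever nothing else is named, with each barrier counted from the minimum at the reactant end of the path. How do the two ends of the path compare? The closure has a reaction energy in electronic energy between the minima at the two ends of the path at ωB97M-V/def2-TZVP//B3LYP-D3(BJ)/def2-SVP in the gas phase that comes to 13.4 kcal/mol. How much does the answer for the climb depend on the functional? With two other functionals the same geometries yield a barrier in electronic energy above the minimum at the reactant end of the path at B3LYP-D3(BJ)/def2-SVP in the gas phase that comes to 56.1 kcal/mol and a barrier in electronic energy above the minimum at the reactant end of the path at M06-2X/def2-TZVP//B3LYP-D3(BJ)/def2-SVP in the gas phase that comes to 60.6 kcal/mol. The third functional yields a barrier in electronic energy above the minimum at the reactant end of the path at ωB97M-V/def2-TZVP//B3LYP-D3(BJ)/def2-SVP in the gas phase that comes to 58.6 kcal/mol. Against that number, the blind forecast of 38.0 kcal/mol for the barrier in electronic energy above the minimum at the reactant end of the path at ωB97M-V/def2-TZVP//B3LYP-D3(BJ)/def2-SVP in the gas phase was 20.6 kcal/mol too low.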